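`c1ccc(C[C@H:6]2[CH:4]=[CH:9][CH2:2]2)cc1>>c1ccc(C/[CH:6]=[CH:4]/[CH:9]=[CH2:2])cc1`

`CC(=O)c1ccc([C@H:6]2[CH:4]=[CH:9][CH2:2]2)cc1>>CC(=O)c1ccc(/[CH:6]=[CH:4]/[CH:9]=[CH2:2])cc1`

The pair shown is made of two reactions of a single class: from left to right as drawn, an electrocyclic ring opening of a cyclobutene each time.

The benzyl member and the 4-acetylphenyl member change bonds among the same four carbons: C6, C4, C9 and C2. The left-hand side of each member is a cyclobutene with one substituent. In that ring, C4-C9 is the double bond, C2 is a methylene carbon, and C6 carries the substituent and one hydrogen. The right-hand side of each member is an open-chain diene with C2 as its methylene end and the substituent on C6 at the other end. The C6-C2 bond breaks, so the ring is open. C4-C9 drops to a single bond. C6-C4 rises to a double bond, and C9-C2 rises to a double bond. The one group that is changed is the substituent, which is bonded to C6 on both sides of each reaction, on an atom whose bonds change. In the benzyl member, a methylene carbon is bonded to C6 and carries a phenyl ring, which is separated from C6 by that one carbon. In the 4-acetylphenyl member, a carbon of the phenyl ring is bonded directly to C6, and the acetyl group stands on the para carbon of that ring, further off.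

A difference of 1.0 kcal/mol or less is too close to call; above that, the lower reaction energy is the more negative or less positive one; the four numbers rest on the structures optimised at B3LYP-D3(BJ)/def2-SVP, on which the harmonic frequencies are computed at the same level; for both members the reaction energy is taken between the reactant and the product, each at its lowest located minimum, right-hand side less left-hand side; the level B3LYP-D3(BJ)/def2-SVP and the gas phase are common to the four reaction energies; free energy is meant at 298.15 K, with each molecule as an ideal gas at 1 atm.

The benzyl member has a reaction energy of -12.9 kcal/mol in electronic energy, the 4-acetylphenyl member one of -17.1 kcal/mol; the 4-acetylphenyl member's reaction energy is the lower of the two, by 4.2 kcal/mol.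

In free energy, -14.6 kcal/mol is computed as the reaction energy of the benzyl member, -18.4 kcal/mol as that of the 4-acetylphenyl member: the 4-acetylphenyl member is lower in reaction energy by 3.8 kcal/mol.

Subtracting the benzyl member's reaction energy from the 4-acetylphenyl member's gives the energy of a formal exchange: the 4-acetylphenyl member's reaction forwards, the benzyl member's backwards.

The shifts from electronic energy to free energy are -1.7 kcal/mol (the benzyl member) and -1.3 kcal/mol (the 4-acetylphenyl member); the difference between the two changes by 0.4 kcal/mol, from -4.2 kcal/mol to -3.8 kcal/mol.

The count for this class covers 177 pairs built from 120 reactions: a reaction energy shifts by 1.2 kcal/mol in the median, a difference by 0.4 kcal/mol (sizes only); eight in ten differences change by 0.7 kcal/mol at most; 114 pairs can be ranked in electronic energy, and in free energy the ranking is unchanged in 108, reversed in none and lost, as too close, in 6; that count includes this pair.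

Given a further pair from this class, take the difference in free energy to be its value in electronic energy: within 0.7 kcal/mol of that value eight times out of ten; in 108 of the 114 ranked pairs the lower member stays the same; the 0.4 kcal/mol of a difference compares with 1.2 kcal/mol for a reaction energy on its own: at least double; the 0.7 kcal/mol reflects how the differences scatter, not how accurate the harmonic treatment is.

This pair's own difference changes by 0.4 kcal/mol between the two settings, within the rule's 0.7 kcal/mol; in electronic energy as in free energy, the lower reaction energy belongs to the 4-acetylphenyl member.

How often such an estimate holds was counted on some computed cases of the class; for further cases it may hold less often.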